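The forecaster could see the structures, the level, the medium and which bonds change; it could see no number of the calculation. The step as drawn runs `COC(OC)[C:3]1=[CH:2][C@@H:9]2[CH:10]=[CH:5][C@H:6]1[CH2:4][CH2:7]2>>COC(OC)[c:3]1[cH:2][cH:9][cH:10][cH:5][cH:6]1.[CH2:4]=[CH2:7]`.

The step drawn here, read from left to right, is a retro-Diels-Alder loss of an alkene from a bicyclooctadiene to an arene.

What do the structures show? The six-membered ring of the reactant runs through C2, C3, C6, C5, C10 and C9, with double bonds at C2-C3 and C5-C10. A two-carbon bridge, C4 and C7, spans the ring from C6 to C9. The dimethoxymethyl group stands on C3, the ring carbon bonded to C6. In the same step C9-C7 and C6-C4 break. The bridge leaves as ethylene, and the six ring carbons end up as the benzene ring of the product, with the dimethoxymethyl group still on C3.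

What should the step cost, and where should the transition state lie? The forecaster reasoned that trading a bicyclic framework for a flat arene ring and a free alkene would release much energy. It concluded that the transition state should be early. It reasoned that the stabilisation of the new arene ring would be partly felt at the transition state and would pull the barrier down. The forecaster judged that the dimethoxymethyl group would be an ordinary saturated substituent, and that it would leave the barrier close to that of the parent bicyclic diene.

How should the two breaking bonds differ? The forecaster expected C6-C4 to be a little longer than C9-C7 at the transition state. It reasoned that the acetal group on C3, next to C6, would slightly stabilise radical-like character at C6, which is probably mistaken, since a radical there would not spread onto C3, the middle carbon of an allyl unit. It expected the asymmetry to be mild.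

How high is the barrier? What follows is electronic energy at ωB97M-V/def2-TZVP on geometries from B3LYP-D3(BJ)/def2-SVP in the gas phase wherever nothing else is named, with each barrier counted from the reactant at its lowest located minimum. The barrier in electronic energy above the reactant at its lowest located minimum in the gas phase, always with the saddle point and the minima on both sides as optimised at B3LYP-D3(BJ)/def2-SVP, comes to 29.4 kcal/mol at B3LYP-D3(BJ)/def2-SVP, 29.1 kcal/mol at B3LYP-D3(BJ)/6-31G(d), 32.6 kcal/mol at M06-2X/def2-TZVP, 36.0 kcal/mol at ωB97X-D/def2-TZVP and 35.8 kcal/mol at ωB97M-V/def2-TZVP. The blind forecast of 33.0 kcal/mol for the barrier in electronic energy above the reactant at its lowest located minimum at ωB97M-V/def2-TZVP//B3LYP-D3(BJ)/def2-SVP in the gas phase lies 2.8 kcal/mol under the calculated value.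

What does the top of the climb look like? The calculated transition state has a single imaginary frequency of 554i cm-1. C9-C7 makes up 48% of the stretching of the two breaking bonds in the imaginary mode, and C6-C4 makes up 52% of the stretching of the two breaking bonds in the imaginary mode.

How long are the breaking bonds there? The path starts from C9-C7 at 1.58 Å at the reactant end of the path and reaches C9-C7 at 2.12 Å at the transition state. The forecast of 2.22 Å for C9-C7 is 0.10 Å longer than the calculated value and counts as a hit. The other breaking bond goes from C6-C4 at 1.57 Å at the reactant end of the path to C6-C4 at 2.08 Å at the transition state. The forecast of 2.28 Å for C6-C4 is 0.20 Å longer than the calculated value. Set side by side, C6-C4 at the transition state, 2.08 Å, is shorter than C9-C7, 2.12 Å.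

One question remains, the look of the transition state. By bond order is meant the Wiberg bond order in the IAO basis, by charge the IAO charge, at B3LYP-D3(BJ)/def2-SVP. The optimised structure has C9-C7 with a bond order of 0.47 at the transition state and C6-C4 with a bond order of 0.48. The ring shows C9-C2 with a bond order of 1.21, C3-C6 with a bond order of 1.17 and C2-C3 with a bond order of 1.63. The departing bridge shows C4-C7 with a bond order of 1.43. Along the path C9-C7 and C6-C4 change together, and the path has a single stage. C9-C7 has made 51% of its change in bond order at the transition state, and C6-C4 has made 49% of its change in bond order. The two breaking bonds have made 50% of their change in bond order on average. The blind forecast that the transition state would be early does not hold: this is a central transition state.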